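`CCOc1cc[c:2]([O:5][C:3](C)=[S:6])cc1`

Bonds C2-S6 and C2-O5 are the ones to be made and broken in `CCOc1cc[c:2]([O:5][C:3](C)=[S:6])cc1>>CCOc1cc[c:2]([S:6][C:3](C)=[O:5])cc1`. As drawn, from left to right, this step is a 1,3 shift of an aryl group from oxygen to sulfur in O-aryl thiono compounds. The reactant `CCOc1cc[c:2]([O:5][C:3](C)=[S:6])cc1` is a benzene ring with two substituents para to each other: an ethoxy group, joined to the ring through its oxygen, and O5, which stands on ring carbon C2. C2 carries no hydrogen, and each of its two ring neighbours carries one. O5 links C2 to C3, and C3 bears a methyl group and S6, bound to C3 by a double bond. S6 has no other neighbour and stands three bonds from C2 along the chain through O5 and C3. New in the product `CCOc1cc[c:2]([S:6][C:3](C)=[O:5])cc1` is the bond C2-S6, which ties the ring to sulfur; O5 is now bound to C3 alone, O5-C3 rises to a double bond, and C3-S6 drops to a single bond, with the methyl group on C3 completing a carbonyl carbon. Barriers from the reactant at its lowest located minimum, in electronic energy, in the gas phase, on geometries optimised at B3LYP-D3(BJ)/def2-SVP. This step's barrier is 49.0 kcal/mol at M06-2X/def2-TZVP and 46.3 kcal/mol at ωB97M-V/def2-TZVP: it moves by -2.7 kcal/mol. In its class the 253 steps computed alike have a median move of -2.6 kcal/mol; the middle eight tenths reach from -2.8 kcal/mol to -2.4 kcal/mol: this step lies inside that span. Take what M06-2X/def2-TZVP gives for the barrier of a next step computed alike, add the class's median, and the result estimates the ωB97M-V/def2-TZVP barrier within an allowance of 0.2 kcal/mol: among the steps counted the allowance covered eight of ten or more. Left as they are, this step's two barriers are 2.7 kcal/mol apart; the median puts the sum at 46.4 kcal/mol, a distance of 0.1 kcal/mol: within the allowance. This step is itself among the 253 steps counted.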